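The forecaster saw only the two drawn molecules, the bonds that change, the level of theory and the medium; no energy, no length and no bond order was available to it. The labelled reaction is `c1ccc([CH:7]=[N+:4]=[N-:8])cc1.NC(=O)[CH:2]=[CH2:6]>>NC(=O)[C@H:2]1[C@H:7](c2ccccc2)[N:4]=[N:8][CH2:6]1`, and partner A is `[N-:8]=[N+:4]=[CH:7]c1ccccc1`, which bears N4, C7 and N8, and partner B is `[CH2:6]=[CH:2]C(N)=O`, which bears C2 and C6. As drawn, C7 carries the phenyl ring and is joined to N4, which in turn is joined to the terminal N8. In the other molecule C2 carries the amide group and C6 is the methylene end. The new bonds are C7-C2 and N8-C6, and with them a five-membered ring closes in which the phenyl and the amide groups stand on neighbouring carbons.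

The forecaster reasoned that the phenyl group would make C7 the nucleophilic end of its molecule, and it thought that N8 would be the weaker nucleophile. It reasoned that the amide group would draw electron density out of the double bond, so that C6 should be the electrophilic end. The forecaster judged that the given pairing would send the nucleophilic carbon to the poorer of the two alkene carbons. For that reason it expected a raised barrier, and it expected the cost of bringing two molecules together to add to it. The forecaster assumed that the carbon-carbon contact would still be the stronger interaction, so that C7-C2 should be the shorter of the two forming distances at the saddle point. It argued that a strongly exergonic reaction with two long forming bonds should have an early transition state.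

The geometry comes before the energies. At the saddle point the reacting atoms form a ring of five atoms, and the optimised structure shows C7-C2 measuring 2.27 Å at the transition state. On this distance, the forecast of 2.25 Å for C7-C2 came out 0.02 Å too short, which counts as a hit. The second contact appears as N8-C6 measuring 2.12 Å. The forecast of 2.50 Å for N8-C6 came out 0.38 Å too long. The guess that C7-C2 would be the shorter of the two forming distances did not hold.

How far the bonding has changed at that point needs a definition: by bond order is meant the Wiberg bond order in the IAO basis, by charge the IAO charge, at B3LYP-D3(BJ)/def2-SVP. In these terms C7-C2 stands at 33% of its change in bond order at the transition state, and N8-C6 stands at 39% of its change in bond order. The calculation also finds that on average the two forming bonds stand at 36% of their change in bond order. As for the place of the saddle point on the path, the blind forecast that the transition state would be early holds: this is an early transition state.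

The energies remain, and their convention is this: barriers are counted from the separated molecules; unless something else is named they are given in free energy (low modes after Grimme, 1 atm), in the gas phase, at ωB97M-V/def2-TZVP//B3LYP-D3(BJ)/def2-SVP. For the change from reactants to product the computed value is a reaction energy of -18.3 kcal/mol in free energy (low modes after Grimme, 1 atm) between the separate, relaxed molecules of the two sides at ωB97M-V/def2-TZVP//B3LYP-D3(BJ)/def2-SVP in the gas phase. The climb to the saddle point comes out as a barrier in free energy (low modes after Grimme, 1 atm) above the separated molecules at ωB97M-V/def2-TZVP//B3LYP-D3(BJ)/def2-SVP in the gas phase that comes to 26.4 kcal/mol. Concerning this height, the blind forecast of 24.0 kcal/mol for the barrier in free energy (low modes after Grimme, 1 atm) above the separated molecules at ωB97M-V/def2-TZVP//B3LYP-D3(BJ)/def2-SVP in the gas phase came out 2.4 kcal/mol too low.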